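Picture yourself in the forecaster's seat. What lies before you? Two drawn molecules, the product, the list of bonds that change, and the question asked. What is missing? Every number of the calculation. To fix the names, partner A is `Br[c:8]1[cH:2][cH:4][cH:7]o1`, which bears C2, C4, C7 and C8, and partner B is `[CH2:9]=[CH:3]C(=O)NC`, which bears C3 and C9. Partner A is a five-membered ring with one oxygen, and C8 carries the bromine. In partner B, C3 carries the amide group and C9 is the methylene end. C8-C3 forms and C7-C9 forms, so the oxygen ends up as a bridge over a new six-membered carbon ring. C2-C4 rises to a double bond, while C2-C8, C4-C7 and C3-C9 drop to single bonds. The whole step reads `Br[c:8]1o[cH:7][cH:4][cH:2]1.CNC(=O)[CH:3]=[CH2:9]>>CNC(=O)[C@@H:3]1[C@:8]2(Br)O[C@@H:7]([CH:4]=[CH:2]2)[CH2:9]1`.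

How did the forecaster go from there to lengths? The forecaster reasoned that the substituents decide how unevenly the two new bonds develop. It reasoned that C8 and C3 are the substituted ends, and that they would resist meeting each other. The unsubstituted ends C7 and C9 were expected to carry the largest frontier coefficients. C7-C9 should therefore be the shorter contact at the saddle point, and C8-C3 was expected to be clearly longer.

And the barrier? The forecaster thought that partner A is a reluctant four-carbon partner, since the stabilisation of its ring would have to be given up. The forecaster judged that the amide group helps only mildly, and that the bromine would make the ring a slightly weaker nucleophile. It reasoned that the exo approach would bring no extra help.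

Where along the way would the saddle point lie? The forecaster assumed that the reaction releases only a small amount of energy, so the saddle point should not come early. With one bond advanced and the other lagging, the forecaster concluded that the overall position would be central.

Now you may look at the calculation, starting with geometry. The reacting atoms form a ring of six at the saddle point, in the exo arrangement, with the amide carbonyl group s-cis to the reacting double bond C3-C9. The optimised structure has C8-C3 at 2.33 Å at the transition state. For this contact, the forecast of 2.45 Å for C8-C3 came out 0.12 Å too long, which counts as a hit. What about the other new bond? There the saddle point shows C7-C9 at 1.99 Å. The forecast of 2.15 Å for C7-C9 came out 0.16 Å too long.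

Next comes the energy, and you need a convention before any number is named: the level is ωB97M-V/def2-TZVP//B3LYP-D3(BJ)/def2-SVP in the gas phase and the energies are given in electronic energy, unless something else is named; a barrier is counted from the separated molecules. Splitting the climb into its parts at the level of the geometry, the 21.8 kcal/mol of electronic energy to distort partner A, the 12.1 kcal/mol of electronic energy to distort partner B and the electronic interaction energy of -18.8 kcal/mol between them add up to the barrier of 15.1 kcal/mol in electronic energy above the separated molecules at B3LYP-D3(BJ)/def2-SVP in the gas phase. With the energy refined on the same geometry, the calculation finds a barrier in electronic energy above the separated molecules at ωB97M-V/def2-TZVP//B3LYP-D3(BJ)/def2-SVP in the gas phase that comes to 19.3 kcal/mol. Set against that number, the blind forecast of 21.0 kcal/mol for the barrier in electronic energy above the separated molecules at ωB97M-V/def2-TZVP//B3LYP-D3(BJ)/def2-SVP in the gas phase came out 1.7 kcal/mol too high, which counts as a hit.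

One question is left: how far has the bonding come at the saddle point? A word on the measure: by bond order is meant the Wiberg bond order in the IAO basis, by charge the IAO charge, at B3LYP-D3(BJ)/def2-SVP. By that measure C8-C3 stands at 34% of its change in bond order at the transition state, and C7-C9 stands at 53% of its change in bond order. Over the pair, the two forming bonds have made 44% of their change in bond order on average. As to the position of the saddle point, the blind forecast that the transition state would be central holds: the transition state is central.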